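Start with what the drawing settles. The reaction is `Clc1cccc([C:5]#[N+:2][O-:4])c1.CO[C:3]#[CH:7]>>CO[c:3]1[o:4][n:2][c:5](-c2cccc(Cl)c2)[cH:7]1`: the nitrile oxide `Clc1cccc([C:5]#[N+:2][O-:4])c1` adds across the triple bond of `CO[C:3]#[CH:7]`. Two bonds form, C5-C7 and O4-C3. The product `CO[c:3]1[cH:7][c:5](-c2cccc(Cl)c2)[n:2][o:4]1` has a ring of five atoms. On the dipole side, C5 bears the chlorophenyl ring and O4 carries the formal negative charge. On the alkyne side, C7 bears a hydrogen and C3 bears the methoxy group, joined through its oxygen. The second reaction is `Clc1cccc([C:5]#[N+:2][O-:4])c1.C[C:3]#[CH:7]>>C[c:3]1[o:4][n:2][c:5](-c2cccc(Cl)c2)[cH:7]1`, and its alkyne `C[C:3]#[CH:7]` has a methyl group in that place on C3. Call these the methoxy member and the methyl member. The dipole is the same molecule in both. The one change sits directly on an atom that gains a bond: C3, the alkyne carbon that O4 must reach.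

What ought such a swap to do to the barrier? The forecaster reasoned that a methoxy group would push lone-pair density into the triple bond toward C7 and leave C3 ready to receive the oxygen. The forecaster thought a methyl group would polarise the alkyne the same way but only feebly. The forecaster judged that lone-pair repulsion near the incoming oxygen would count for little against this activation. The forecaster concluded that the methoxy member would have the lower barrier and guessed a size for the gap.

Unless the sentence names something else, read every energy as electronic energy at ωB97M-V/def2-TZVP on geometries from B3LYP-D3(BJ)/def2-SVP in the gas phase and every barrier as measured from the separated molecules. The direction of the effect first: the blind forecast that the methoxy member would have the lower barrier holds: the barrier in electronic energy above the separated molecules at ωB97M-V/def2-TZVP//B3LYP-D3(BJ)/def2-SVP in the gas phase for the methoxy member, 13.4 kcal/mol, is lower than that for the methyl member, 14.6 kcal/mol. The blind forecast of 3.0 kcal/mol for the gap by which the methoxy member would lie below the other, both barriers taken in electronic energy above the separated molecules at ωB97M-V/def2-TZVP//B3LYP-D3(BJ)/def2-SVP in the gas phase, came out 1.8 kcal/mol too large, which counts as a hit.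

How far apart do the two barriers stand, then? The barrier in electronic energy above the separated molecules at ωB97M-V/def2-TZVP//B3LYP-D3(BJ)/def2-SVP in the gas phase of the methoxy member lies 1.2 kcal/mol below that of the methyl member. A second pair of barriers comes from the method used for the geometries: the barrier in electronic energy above the separated molecules at B3LYP-D3(BJ)/def2-SVP in the gas phase for the methoxy member, 7.9 kcal/mol, is lower than that for the methyl member, 10.4 kcal/mol.

A gap between barriers leaves the transition states themselves still to be examined. Before any charge or bond order can be read, their meaning has to be fixed: charges are IAO charges and bond orders are Wiberg bond orders in the IAO basis, at B3LYP-D3(BJ)/def2-SVP. Where on the path do the two saddle points stand? The transition state is early in both members. How far have C5-C7 and O4-C3 each come in the two members, and what of C5? The two members are about the same in the share of its change in bond order that C5-C7 has made, the share of its change in bond order that O4-C3 has made and the charge on C5, all at the transition state. Where does the step end? The reaction energy in electronic energy between the separate, relaxed molecules of the two sides at ωB97M-V/def2-TZVP//B3LYP-D3(BJ)/def2-SVP in the gas phase for the methoxy member, -95.5 kcal/mol, is lower than that for the methyl member, -86.1 kcal/mol.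

The atom to ask about now is C3, the carrier of the changed group: the charge on C3 at the transition state of the methoxy member, 0.20 e, is more positive than that at the transition state of the methyl member, 0.03 e. The carbon at the other end of the triple bond, C7, has to be checked as well: the charge on C7 at the transition state of the methoxy member, -0.33 e, is more negative than that at the transition state of the methyl member, -0.26 e. What of O4, the atom closing onto C3? The charge on O4 at the transition state of the methoxy member, -0.37 e, is more negative than that at the transition state of the methyl member, -0.32 e.

Does the charge on O4 at the transition state go along with the barrier here?

In this pair the lower barrier in electronic energy above the separated molecules at ωB97M-V/def2-TZVP//B3LYP-D3(BJ)/def2-SVP in the gas phase goes with the more negative charge on O4 at the transition state.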